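`CO[C:2](C)=[C:4]=O.COC(C[CH:3]=[O:9])OC`

Take C2-C3, C4-O9, C2-C4 and C3-O9: which of these have to be made, and which only change? Read them off the reaction as drawn: `CO[C:2](C)=[C:4]=O.COC(C[CH:3]=[O:9])OC>>COC(C[C@@H:3]1[C@:2](C)(OC)[C:4](=O)[O:9]1)OC`. The step drawn here, read from left to right, is a [2+2] cycloaddition of a ketene with a carbonyl compound to a beta-lactone.

Start with the left-hand molecule, `CO[C:2](C)=[C:4]=O`. What sits at its reacting atoms? C2 carries a methyl group and a methoxy group and is doubly bonded to C4. C4 is doubly bonded to C2 on one side and to its own oxygen on the other, and it carries nothing else. This molecule is the ketene. Its partner, `COC(C[CH:3]=[O:9])OC`, is the carbonyl compound. The reacting atoms here are C3 and O9, joined by a double bond. C3 carries one hydrogen and a methylene group, and that methylene group is joined to a carbon bearing two methoxy groups and one hydrogen. You have an aldehyde at one end of the chain and an acetal at the other. O9 is bonded to C3 alone.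

Now the bonds. Which are new? There are two: C2-C3 forms between the substituted ketene carbon and the aldehyde carbon, and C4-O9 forms between the central ketene carbon and the aldehyde oxygen. Does anything break? Neither of the other two bonds comes apart. C2-C4 drops to a single bond, and C3-O9 drops to a single bond.

What is new in `COC(C[C@H:3]1[O:9][C:4](=O)[C@@:2]1(C)OC)OC`? It holds a four-membered ring of C2, C3, O9 and C4. C4 now bears the ring oxygen O9 and keeps its double bond to the other oxygen. C2 bears its methyl and methoxy groups between C3 and C4, and C3 bears its hydrogen and the acetal chain. C2 and C3 are both drawn as stereocentres.

Both barriers count from the separated molecules, at B3LYP-D3(BJ)/def2-SVP, with geometries and harmonic frequencies of that level, as ideal gases at 298.15 K and 1 atm each; in this class two molecules meet at the saddle point. From electronic to Gibbs free energy a barrier adds three changes: zero-point energy, thermal enthalpy, and entropy times minus the temperature. This reaction's barrier: 12.9 kcal/mol in electronic energy, 26.3 kcal/mol in free energy; the correction is +13.4 kcal/mol. The entropy term alone comes to +12.9 kcal/mol: at the saddle point two molecules move as one unit, and free motion has turned into vibration. In the 380 reactions counted for this class the median correction is +14.2 kcal/mol, four in five from +13.6 kcal/mol to +15.1 kcal/mol; here it lies under that range. For a further reaction of the class: its electronic barrier plus 14.2 kcal/mol, margin 0.9 kcal/mol: enough in at least four of five counted reactions. Here: 12.9 kcal/mol plus 14.2 kcal/mol makes 27.1 kcal/mol, against 26.3 kcal/mol computed: 0.8 kcal/mol apart, inside the margin; the margin is the longer of that range's two sides from the median, so a reaction beyond the end nearer the median can still lie inside it.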